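Start with the drawing, groups on the reacting atoms included: `[CH2:7]=[N+:5]=[N-:2].CS(=O)(=O)/[CH:8]=[CH:4]/C>>CS(=O)(=O)[C@@H:8]1[CH2:7][N:5]=[N:2][C@H:4]1C`. The step drawn here, read from left to right, is a 1,3-dipolar cycloaddition of a diazo compound to an alkene.

Left side, two molecules. One is diazomethane: a methylene end, C7, carrying two hydrogens, double-bonded to N5, which bears the formal plus charge. N5 is double-bonded in turn to the terminal N2, which bears the formal minus charge and carries no substituent. The other molecule is an alkene with one substituent on each carbon. C8 holds one hydrogen and the methylsulfonyl group, attached through its sulfur; that sulfur also carries two oxygens and a methyl group. C4 holds one hydrogen and a methyl group. The methylsulfonyl group and the methyl group on C4 are drawn trans across the carbon-carbon double bond.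

Now the bonds. Two new bonds link the molecules. C7-C8 forms, joining the methylene carbon to the carbon with the methylsulfonyl group. N2-C4 forms, joining the terminal nitrogen to the carbon with the methyl group. The drawing therefore fixes the orientation: carbon end of the diazo unit to the sulfur-bearing side of the alkene, nitrogen end to the methyl-bearing side. C7-N5 drops to a single bond, and C8-C4 drops to a single bond.

New in the product is a five-membered ring running C8, C7, N5, N2, C4, with no formal charge on any ring atom and a double bond between the two nitrogens. C7 is now a ring methylene, and C8 and C4 are stereocentres, each drawn with a defined configuration.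

Gas phase, electronic energies, barriers from the separated molecules; the geometries come from B3LYP-D3(BJ)/def2-SVP. +5.5 kcal/mol: by so much this step's barrier moves from B3LYP-D3(BJ)/def2-SVP, 5.1 kcal/mol, to ωB97M-V/def2-TZVP, 10.6 kcal/mol. Eight of ten of the 633 steps of its class computed alike show a move between +3.2 kcal/mol and +5.8 kcal/mol, with a median of +4.0 kcal/mol: this step lies inside that span. What to allow for on a next step of this class computed alike: 1.8 kcal/mol around the barrier at B3LYP-D3(BJ)/def2-SVP with the class's median added, as in eight of ten or more of these steps. Tried on this step: 9.1 kcal/mol expected, 10.6 kcal/mol found at ωB97M-V/def2-TZVP: off by 1.5 kcal/mol, inside the allowance.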